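The bonds to make and break can be read from the drawing: in `COC(=O)[C:3](=[CH2:8])[CH2:1][N+:5](C)(C)[O-:2]>>COC(=O)[C:3]([CH2:8][O:2][N:5](C)C)=[CH2:1]`, C8-O2 forms and C1-N5 breaks. As drawn, from left to right, this step is a [2,3]-Meisenheimer rearrangement of an allylic amine oxide. The reactant `[CH2:8]=[C:3]([CH2:1][N+:5](C)(C)[O-:2])C(=O)OC` is built around the alkene carbon C3, which carries a methyl ester group. C3 is doubly bonded to C8, a methylene end with two hydrogens and no other substituent. A single bond runs from C3 to C1, a methylene carbon that links C3 to the nitrogen N5. N5 has a formal positive charge and holds four groups: C1, two methyl groups and O2. O2 is bonded to N5 alone and has a formal negative charge. The chain from O2 through N5, C1 and C3 to C8 has five atoms. In the product `[CH2:1]=[C:3]([CH2:8][O:2][N:5](C)C)C(=O)OC`, the new C8-O2 bond joins the old alkene end to oxygen, C8-C3 drops to a single bond and C3-C1 rises to a double bond. C1 is now the methylene end. O2 bridges C8 and N5, and N5 is a neutral nitrogen bearing O2 and the two methyl groups. Barriers from the reactant at its lowest located minimum, in electronic energy, in the gas phase, on geometries optimised at B3LYP-D3(BJ)/def2-SVP. 9.6 kcal/mol at B3LYP-D3(BJ)/def2-SVP, 16.7 kcal/mol at ωB97M-V/def2-TZVP: this step's barrier moves by +7.1 kcal/mol between the two. That move has a median of +10.7 kcal/mol in its class (91 steps computed alike) and runs from +8.9 kcal/mol to +11.9 kcal/mol in eight of ten: this step lies under the lower end of that span. On a next step computed alike the B3LYP-D3(BJ)/def2-SVP barrier and the class's median together estimate the barrier that ωB97M-V/def2-TZVP would give, allowance 1.8 kcal/mol: in the class itself that held for eight of ten or more of the steps. This step's own two misses: 7.1 kcal/mol with nothing added, 3.6 kcal/mol with the median added (20.3 kcal/mol against 16.7 kcal/mol); the second is outside the allowance. The 91 steps counted do not include this step.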